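`O=[c:3]1[o:6][n:9][c:1](-[c:4]2ccc(C(F)(F)F)o2)[o:5]1>>O=[C:3]=[O:6].FC(F)(F)c1cc[c:4]([N:9]=[C:1]=[O:5])o1`

`C[Si](C)(C)c1cc[c:4](-[c:1]2[n:9][o:6][c:3](=O)[o:5]2)o1>>C[Si](C)(C)c1cc[c:4]([N:9]=[C:1]=[O:5])o1.O=[C:3]=[O:6]`

The pair shown is made of two reactions of a single class: each time, from left to right as drawn, a loss of carbon dioxide from a dioxazolone to an isocyanate (the Lossen type).

In the trifluoromethyl member and the trimethylsilyl member alike, the left-hand side is one molecule: a five-membered ring of C1, O5, C3, O6 and N9, with a carbonyl oxygen on C3, joined through C4-C1 to a furan ring at its carbon C4. The right-hand side of each reaction is two molecules: carbon dioxide, built from C3, O6 and the carbonyl oxygen, and a furan that carries the chain of N9, C1 and O5 on C4. Three bonds of the left-hand side are gone on the right: C4-C1, N9-O6 and C3-O5 break, and the five-membered ring with them. One new bond forms, C4-N9, and the furan carbon C4 now bears nitrogen where it bore carbon. C1-O5 rises to a double bond, and O6-C3 rises to a double bond as well.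

The one group changed is the substituent on the furan ring: trifluoromethyl in the trifluoromethyl member, trimethylsilyl in the trimethylsilyl member. On both sides of each reaction it stands on the furan carbon bonded to the ring oxygen, and that oxygen is bonded to C4. Between the group and C4 lie that ring carbon and the ring oxygen.

Both reaction energies are defined alike: the difference between the separate, relaxed molecules of the two sides, with the left-hand side subtracted; only the kind of energy changes; level and medium stay B3LYP-D3(BJ)/def2-SVP and the gas phase; lower means more negative or less positive, and a lower member is named only where the two differ by more than 1.0 kcal/mol; reactants and products keep the structures optimised at B3LYP-D3(BJ)/def2-SVP, where their harmonic frequencies are computed as well; free energy is meant at 298.15 K, with each molecule as an ideal gas at 1 atm; where one molecule becomes two, vibration is traded for the free motion of a further molecule, and the entropy so gained puts the reaction energy in free energy below the electronic one.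

In electronic energy the reaction energy of the trifluoromethyl member is -45.2 kcal/mol and that of the trimethylsilyl member -42.8 kcal/mol; the trifluoromethyl member's reaction energy is the lower of the two, by 2.4 kcal/mol.

In free energy, -59.1 kcal/mol is computed as the reaction energy of the trifluoromethyl member, -56.7 kcal/mol as that of the trimethylsilyl member: the trifluoromethyl member is lower in reaction energy by 2.4 kcal/mol.

Run the trimethylsilyl member's reaction forwards and the trifluoromethyl member's backwards, on paper: the energy of that exchange is the trimethylsilyl member's reaction energy less the trifluoromethyl member's.

The shifts from electronic energy to free energy are -13.9 kcal/mol (the trifluoromethyl member) and -13.9 kcal/mol (the trimethylsilyl member): the difference stays at +2.4 kcal/mol, the same to the tenth.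

Within the class (269 counted pairs from 190 reactions), by size, reaction energies shift by 14.1 kcal/mol in the median and differences change by 0.3 kcal/mol; eight in ten differences change by no more than 0.6 kcal/mol; of 104 pairs with a lower member in electronic energy, that member is still the lower in free energy in 93, the other one in none, and the call is too close in 11; this pair was itself counted for the class.

Looking ahead to the next pair of this class, carry the difference in electronic energy over unchanged; eight times out of ten the difference in free energy lies within 0.6 kcal/mol of that; of the 104 ranked pairs the ranking survives in 93; one reaction energy alone shifts by 14.1 kcal/mol in the median, at least double the 0.3 kcal/mol of a difference; whether the harmonic treatment is right in itself, these counts do not say.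

The rule holds exactly here: the difference is the same to the tenth at both settings; the ranking is the same both times: the trifluoromethyl member lies lower in electronic energy and in free energy.

How often such an estimate holds was counted on some computed cases of the class; for further cases it may hold less often.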